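On seeing `C=[C:4](C)[CH:6](N)[CH:8](C)[OH:5]>>C=[C:4](C)[CH:8](C)[CH:6](N)[OH:5]`, the forecaster pictured a double shift: C4 would walk from C6 to C8 while O5 would walk the opposite way. The drawn reactant has C4 as the alkene carbon that carries a methyl group and is bonded to C6. C6 also carries the amino group, and C8 carries a methyl group and the hydroxyl oxygen O5. In the product C4 is bonded to C8 and O5 to C6, so C8-C4 and C6-O5 form while C6-C4 and C8-O5 break. The reacting atoms C4, C6, C8 and O5 make up a ring of four atoms at the transition state.

The forecaster argued that such an exchange was demanding in orbital symmetry. With an electronegative oxygen among the migrating groups, the cyclic array should be electron-poor and should cost energy. The substituents were expected to give some help. An alkenyl group should migrate readily, since its pi system could interact with the developing electron deficiency at the bridging position. The amino group on C6 was expected to donate strongly into that carbon as it lost C4 and accepted O5. The methyl group on C8 should give a smaller stabilization as C8 lost the oxygen. The hydroxyl lone pairs might also assist the departure of C4 from C6. The forecaster concluded that these effects would pull the barrier below that of an unassisted exchange but would leave the reaction outside the thermally easy range. The forecaster reasoned that two constitutional isomers of similar type would put the transition state near the midpoint. The forecaster judged the position central. The forecaster expected the forming bond between the two carbons to be somewhat longer than the forming carbon-oxygen bond.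

For what follows, barriers are counted from the minimum at the reactant end of the path; unless something else is named they are given in electronic energy, in the gas phase, at ωB97M-V/def2-TZVP//B3LYP-D3(BJ)/def2-SVP. For the step as drawn the calculation gives a barrier in electronic energy above the minimum at the reactant end of the path at ωB97M-V/def2-TZVP//B3LYP-D3(BJ)/def2-SVP in the gas phase that comes to 96.1 kcal/mol. The blind forecast of 55.0 kcal/mol for the barrier in electronic energy above the minimum at the reactant end of the path at ωB97M-V/def2-TZVP//B3LYP-D3(BJ)/def2-SVP in the gas phase was 41.1 kcal/mol too low. The same path carries a reaction energy in electronic energy between the minima at the two ends of the path at ωB97M-V/def2-TZVP//B3LYP-D3(BJ)/def2-SVP in the gas phase that comes to -4.0 kcal/mol. The saddle point shows a single imaginary frequency of 883i cm-1, and the path has a single stage.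

Next comes the geometry. The bonds that form end up with C8-C4 at 1.52 Å at the product end of the path and C6-O5 at 1.43 Å. The optimised saddle point has C8-C4 at 2.09 Å at the transition state. The forecast of 2.15 Å for C8-C4 was 0.06 Å too long, which counts as a hit. For the carbon-oxygen partner the same structure has C6-O5 at 2.24 Å. The forecast of 2.00 Å for C6-O5 was 0.24 Å too short. The bonds that break start out with C6-C4 at 1.52 Å at the reactant end of the path and C8-O5 at 1.43 Å. The saddle-point geometry then has C6-C4 at 2.19 Å at the transition state and C8-O5 at 2.04 Å.

Lengths leave open how much bonding remains. Here by bond order is meant the Wiberg bond order in the IAO basis, by charge the IAO charge, at B3LYP-D3(BJ)/def2-SVP. On this measure, the bond order of C6-O5 at the transition state, 0.16, is smaller than that of C8-C4, 0.38, and the bond order of C6-C4 at the transition state, 0.27, and that of C8-O5, 0.31, are about the same. The migrating oxygen carries -0.54 e on O5 at the reactant end of the path and -0.82 e on O5 at the transition state. The carbon that receives it has 0.00 e on C6 at the reactant end of the path and 0.15 e on C6 at the transition state.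

As for how far each bond has come, C6-C4 has covered 73% of the way to its product bond order, and C8-O5 has covered 70% of the way to its product bond order. Among the bonds that form, C8-C4 has covered 38% of the way to its product bond order, and C6-O5 has covered 15% of the way to its product bond order. Across the pairs, at the transition state, C6-C4 is further along than C6-O5, and C8-O5 is further along than C8-C4 at the transition state. The four forming and breaking bonds have made 49% of their change in bond order on average at the transition state. The blind forecast that the transition state would be central holds: the transition state is central.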